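The case turns on the bonds made and broken in a single concerted event at copper, set out here: `[Cu:4]<-1(<-[CH:2]#[C:3]1CN[C@H]1c2cccc(c2CC1)OCCCOc1ccccc1)(<-[C:1]1N(C(C)C)C=CN1C(C)C)[B:5]1OCCO1>>[Cu:4](<-[C:1]1N(C=CN1C(C)C)C(C)C)/[C:3](CN[C@H]1c2cccc(c2CC1)OCCCOc1ccccc1)=[CH:2]\[B:5]1OCCO1` In the drawing C2-B5 forms while Cu4-B5 and Cu4-C2 break. Arrows mark atoms through which ligands lend electrons to the metal, and neighbouring carbons with arrows are held side-on as one unit. At the start Cu4 holds a diisopropyl imidazolylidene carbene and a boryl group. The alkyne C2-C3 completes the set of groups on the metal. C2 carries a hydrogen, and C3 carries a methylene leading to a secondary amine on an indane ring, whose benzene ring bears an ether chain ending in a phenyl group. B5 sits in a ring with its oxygens and an ethylene bridge. What happens here is the shift of a boryl group from copper to the end carbon of a bound alkyne. The numbers below come from a single computational route. The origin of the coordinates and energies is OrbMol v2 (a neural network potential). The complex was taken as a singlet throughout. OrbMol v2 approximates ωB97M-V/def2-TZVPD; a small network trained at that level on similar steps corrected geometries and energies alike.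

The forecaster saw the drawing, the type of step and a note on the start, and no number. It pictured copper holding the alkyne side-on in a flattened triangle, with the carbene opposite the boryl group, and it judged the copper-boron bond electron-rich and nucleophilic, while the empty boron orbital, only partly filled by the ring oxygens, stood ready to accept density from the alkyne. It reasoned that the small, tied-back glycol ring left boron little hindered and slightly more Lewis acidic than a heavily methylated ring, so that boron reached the terminal carbon easily while copper slid onto the internal carbon. It set aside the long chain and its aryl ether as remote from the changing bonds, a source of weak contacts at most, and it counted the isopropyl groups as adding little crowding. It took the motion as a concerted syn addition with a low barrier, because the alkyne was already in place and aligned and the empty boron orbital pre-organised the attack. It then weighed a weak copper-boron bond and an alkyne pi bond against strong carbon-boron and copper-vinyl bonds, and it called the step strongly downhill, with perhaps a slight gain from a contact with oxygen or the amine. Given that release of energy, it placed the saddle early, with copper-boron stretched only modestly.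

The calculation then gave its own account. The scale is gas-phase electronic energy, from the starting minimum. The path crosses a saddle point 6.2 kcal/mol above the start. The path began from one starting conformer. On the barrier the forecaster named 9.0 kcal/mol, which is 2.8 kcal/mol too high. The step ends 42.5 kcal/mol below its start. That end point carries a barrier of 48.7 kcal/mol for the way back. For end minus start the guess came to -30.0 kcal/mol, 12.5 kcal/mol too high.

The geometry begins with the bonds that break. In the reactant form Cu4-B5 is 2.03 Å, at the transition state 2.01 Å. For Cu4-B5 at the saddle point the forecast stood at 2.15 Å, 0.14 Å too long. At the transition state Cu4-C2 measures 1.90 Å; it is 1.92 Å in the reactant form and 2.89 Å in the product form. C3-C2 is 1.26 Å in the reactant form, 1.30 Å in the transition structure and 1.35 Å in the product form. Cu4 stays attached to C3 and C1 across the step, and those contacts read as follows. Cu4-C3 moves from 1.97 Å through 1.96 Å in the transition state to 1.94 Å. In the reactant form Cu4-C1 is 1.95 Å, at the saddle point 1.91 Å, in the product form 1.93 Å. In the product form C2-B5 measures 1.53 Å. No length is given for C2-B5 in the transition state, where the method is less certain. The direction of addition was set by the drawing and not found by the calculation, and the direction with Cu4 on C2 is not told here. The other steps of the cycle were left out.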